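`O=[C:2]=[CH:5]Cl.FC(F)(F)[CH:4]=[O:3]`

At first sight of the two structures the forecaster reasoned that the new bonds would arise from crossed orbitals of the ketene. The lone pair of O3 should add to C2 in the ketene plane, and the electrons at C5 should reach C4 from out of that plane. The forecaster thought this crossed approach would let both bonds grow at once.

What must happen can be read from the drawing. Partner A is `O=[C:2]=[CH:5]Cl`, which bears C2 and C5, and partner B is `[O:3]=[CH:4]C(F)(F)F`, which bears O3 and C4. Two bonds form, C5-C4 and C2-O3. C5-C2 drops to a single bond, and so does C4-O3. The product carries a four-membered ring. The chlorine stays on C5 and the trifluoromethyl group stays on C4.

How would these two groups tune the bonds? The forecaster argued that the chlorine on C5 should make C2 a better acceptor for the oxygen lone pair. It reasoned that the trifluoromethyl group on C4 would pull the C5-C4 contact in, and that it would weaken the donor power of O3. The forecaster concluded that C2-O3 would be the shorter and more developed bond at the saddle point, with C5-C4 still long.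

What would that mean for the climb and for the look of the saddle point? The forecaster reasoned that charge separation with no solvent around would push the barrier up from the encounter complex, and that the activation of both partners should keep it within reach. Because one bond should be advanced and the other not, the forecaster judged the transition state central.

How high is the climb? The level is M06-2X/def2-TZVP//B3LYP-D3(BJ)/def2-SVP in the gas phase and the energies are given in electronic energy with zero-point energy, unless something else is named; a barrier is counted from the complex of the two partners. Keeping the structures of the saddle point and of the minima on both sides as B3LYP-D3(BJ)/def2-SVP gave them, the barrier in electronic energy with zero-point energy above the complex of the two partners in the gas phase is 17.6 kcal/mol at B3LYP-D3(BJ)/def2-SVP, 20.8 kcal/mol at M06-2X/6-311+G(d,p), 15.8 kcal/mol at PBE0-D3(BJ)/def2-SVP, 21.3 kcal/mol at ωB97X-D/6-311+G(d,p) and 20.6 kcal/mol at M06-2X/def2-TZVP. On the height of the barrier, the blind forecast of 27.0 kcal/mol for the barrier in electronic energy with zero-point energy above the complex of the two partners at M06-2X/def2-TZVP//B3LYP-D3(BJ)/def2-SVP in the gas phase lies 6.4 kcal/mol over the calculated value.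

What do the two new bonds measure at the saddle point? The optimised structure has C5-C4 measuring 2.11 Å at the transition state. For this contact, the forecast of 2.25 Å for C5-C4 is 0.14 Å longer than the calculated value and counts as a hit. The other new bond appears with C2-O3 measuring 2.09 Å. The forecast of 1.80 Å for C2-O3 is 0.29 Å shorter than the calculated value.

What waits at the end of the path? The calculation closes it with a -32.8 kcal/mol reaction energy in electronic energy with zero-point energy between the minima at the two ends of the path at M06-2X/def2-TZVP//B3LYP-D3(BJ)/def2-SVP in the gas phase. The ring there has C5-C4 measuring 1.55 Å at the product end of the path and C2-O3 measuring 1.38 Å.

Which way does charge travel between the partners? Charges are IAO charges and bond orders are Wiberg bond orders in the IAO basis, at B3LYP-D3(BJ)/def2-SVP. The gap from the HOMO of partner A to the LUMO of partner B at B3LYP-D3(BJ)/def2-SVP, 4.4 eV, is smaller than the gap from the HOMO of partner B to the LUMO of partner A at B3LYP-D3(BJ)/def2-SVP, 6.1 eV. In the saddle-point structure, partner A has given up 0.18 e of charge at the transition state, and partner B has taken up 0.18 e of charge at the transition state.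

How far have the bonds come at that point? The new contacts show C5-C4 with a bond order of 0.35 at the transition state and C2-O3 with a bond order of 0.23. The drawn double bonds of the partners stand at C5-C2 with a bond order of 1.32 and C4-O3 with a bond order of 1.50. Measured against the whole path, C5-C4 has made 36% of its change in bond order, and C2-O3 has made 22% of its change in bond order. The forecast that C2-O3 would be the more developed bond does not hold: by bond order, C5-C4 is further along. The two forming bonds have made 29% of their change in bond order on average. Concerning the place of the saddle point along the path, the blind forecast that the transition state would be central does not hold: the saddle point is early.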